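`CC(=O)[C@@H]1[C@@H](Cl)[C@H:7]2[CH:2]=[CH:6][C@@H:4]1[C:5](=O)[O:1]2`

Which bonds have to be made and broken between the labelled atoms, and what happens to C4-C5 and C7-O1? Take the reaction as drawn: `CC(=O)[C@@H]1[C@@H](Cl)[C@H:7]2[CH:2]=[CH:6][C@@H:4]1[C:5](=O)[O:1]2>>O=[C:5]=[O:1].CC(=O)[C@@H]1[C@@H](Cl)[CH:7]=[CH:2][CH:6]=[CH:4]1`

The step drawn here, read from left to right, is a retro-Diels-Alder loss of carbon dioxide from the bicyclic adduct of a 2-pyrone and an alkene.

What are you looking at on the left? C4 and C7 are the two bridgeheads of the bicycle, each with one hydrogen, and three bridges of two atoms each run between them. The first bridge is the C6-C2 double bond. The second is the lactone, with C5 on C4 and O1 on C7, and C5 carries the carbonyl oxygen. The third is a pair of saturated carbons: the one on C7 bears chlorine, and the one on C4 bears the acetyl group.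

Which bonds break? Two: C4-C5 and C7-O1. The lactone bridge leaves as carbon dioxide, and in that molecule O1-C5 rises to a double bond. What is new in the six-membered carbon ring that remains? You now have a cyclohexadiene: C4-C6 and C2-C7 each rise to a double bond, and C6-C2 drops to a single bond. C4 and C7 are now alkene carbons, each still with its hydrogen.

In this class one molecule passes through the saddle point; level, geometries and harmonic frequencies: B3LYP-D3(BJ)/def2-SVP, gas phase; both barriers count from the reactant at its lowest located minimum.

At absolute zero the vibrations still hold energy, the zero-point energy; its change up to the saddle point corrects the electronic barrier.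

A correction of -2.5 kcal/mol leads from this step's barrier of 30.8 kcal/mol in electronic energy to 28.3 kcal/mol with zero-point energy.

The corrections of 413 counted steps of the class have a median of -2.6 kcal/mol; four fifths lie from -2.7 kcal/mol to -2.4 kcal/mol; the step told here lies inside that range.

Taking 2.6 kcal/mol off the electronic barrier of each of these steps gave the one with zero-point energy to within 0.2 kcal/mol in at least four cases in five: the margin to keep.

Checked on this step itself: 28.2 kcal/mol from the rule, 28.3 kcal/mol from the calculation, a distance of 0.1 kcal/mol, inside the margin. With the geometries unchanged, a better level, ωB97M-V/def2-TZVP, gives this step an electronic barrier of 38.2 kcal/mol.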